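The bonds to make and break can be named from the atom labels in this drawing: `CC(=O)Oc1cccc([C:3]#[N+:6][S-:7])c1.Cl[C:4]#[CH:1]>>CC(=O)Oc1cccc(-[c:3]2[n:6][s:7][c:4](Cl)[cH:1]2)c1`. As drawn, from left to right, this step is a 1,3-dipolar cycloaddition of a nitrile sulfide to an alkyne. Two new bonds have to be made: C3-C1 joins the carbon of the nitrile sulfide to the alkyne carbon that carries hydrogen, and S7-C4 joins sulfur to the alkyne carbon that carries chlorine. No bond comes apart completely: C3-N6 and C1-C4 are triple bonds in the reactants and ring bonds in the product. One molecule is the nitrile sulfide `CC(=O)Oc1cccc([C:3]#[N+:6][S-:7])c1`, a chain of C3, N6 and S7 with a formal plus charge on N6 and a formal minus charge on S7. C3 carries a benzene ring, and that ring carries an acetate ester through its oxygen, meta to C3. The other molecule is chloroethyne, `[CH:1]#[C:4]Cl`, a small alkyne with C1 as its terminal carbon. The product `CC(=O)Oc1cccc(-[c:3]2[cH:1][c:4](Cl)[s:7][n:6]2)c1` is an isothiazole, a five-membered ring made up of C3, N6, S7, C4 and C1. In that ring, C1 stands between C3 and C4, and S7 stands between N6 and C4, which puts the chlorine on the carbon next to sulfur. No structure was relaxed in a solvent model: each such model acts on the gas-phase geometries as they are; all barriers rest on electronic energies from B3LYP-D3(BJ)/def2-SVP; a barrier is counted from the separated molecules. For this step a barrier of 7.5 kcal/mol in the gas phase stands beside one of 9.8 kcal/mol in a conductor-like polarizable continuum model of acetonitrile, a shift of +2.3 kcal/mol with the change of medium. In the class as counted, 413 steps, the median of the shifts is +2.5 kcal/mol, and +1.9 kcal/mol to +3.8 kcal/mol is the span of eight in ten; this step belongs to those counted and lies within that span. With a further step of the class in view, the barrier in the gas phase plus 2.5 kcal/mol serves as the estimate of the one in the conductor-like model of acetonitrile; the margin on that is 1.3 kcal/mol (so far does the span reach from its median); the margin takes up the spread of the shift: how near a continuum model comes to a real solvent is another matter; the margin of this class is larger than half of its median shift (1.3 kcal/mol against 2.5 kcal/mol): in eight of ten counted steps the barrier shifts the same way, by +1.9 kcal/mol at one end and +3.8 kcal/mol at the other. Worked through for this step, 7.5 kcal/mol plus 2.5 kcal/mol equals 10.0 kcal/mol, while the conductor-like model of acetonitrile gives 9.8 kcal/mol; the two lie 0.2 kcal/mol apart, inside the margin; had nothing been added, 2.3 kcal/mol would lie between the two.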